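A first look at the structures would go to the formal charges on the two sides of the drawing. The step as drawn is `C1(N(c2ccccc2)c2ccccc2C[C@H]1CC[N:9](CCC[CH2:4][Br:2])C)=O>>c1ccc2N(C(=O)[C@@H](Cc2c1)CC[N+:9]1([CH2:4]CCC1)C)c1ccccc1.[Br-:2]`. The drawing shows a cyclisation in which an amine drives out bromide from its own chain. The reactant is neutral, and the products are an ammonium cation with a five-membered ring and a bromide anion. N9 carries a methyl group, a four-carbon chain bearing Br2 on C4, and a two-carbon chain to the lactam ring. In the same step N9-C4 forms and C4-Br2 breaks.

The forecaster reasoned that in the gas phase only the attraction within the departing ion pair would pay for the separation of charge. The nitrogen should be a fairly good nucleophile, and the forecaster judged bromide a good leaving group. To the forecaster, C4 was an open methylene carbon. The forecaster argued that the tether would keep N9 near C4 and that the closure would freeze only a few rotors. A five-membered closure should fall short of a linear approach, at some cost in energy. From these considerations the forecaster inferred a single figure for the free energy barrier. The forecaster concluded that charge must build substantially at the saddle point, so that C4-Br2 should be strongly stretched. It thought that N9-C4 should be fairly short there, though kept somewhat longer by the ring tether than in an unconstrained intermolecular case.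

Behind both geometries and energies stands a neural network potential, OrbMol v2. Barriers start from the minimum on the reactant side, in gas-phase free energy (Grimme's treatment of low modes, 1 atm and 298 K).

For the step as a whole, the calculation shows a 1.3 kcal/mol reaction energy, from the first minimum to the last, the products lying together as an ion pair. Its saddle point stands at a barrier of 23.3 kcal/mol; the blind guess of 22.0 kcal/mol for the barrier came out 1.3 kcal/mol too low. The path was traced from a single starting conformer.

Now the geometry of the two changing bonds. Bond orders are of Wiberg's kind, from GFN2-xTB. The computed saddle point shows N9-C4 with a bond order of 0.33 at the saddle point, beside C4-Br2 with a bond order of 0.54.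

The bond to bromine comes next, and the reactant has C4-Br2 of length 1.95 Å at the reactant end of the path. The saddle point shows C4-Br2 measuring 2.51 Å in the transition structure; the forecast of 2.55 Å for C4-Br2 was 0.04 Å too long.

For the bond to nitrogen, the product has N9-C4 at 1.51 Å at the product end. The computed saddle point has N9-C4 of length 2.05 Å at the transition state; the forecast of 2.05 Å for N9-C4 proved right to the printed digit. The potential stands in for ωB97M-V with def2-TZVPD. The uphill reaction energy belongs to the gas phase. A polar solvent stabilises the ammonium and bromide ions, and there such a ring closure runs downhill.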